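At the reactant end of the path stand two separate molecules, `[O-][N+]#Cc1cccs1` and `C#CSC`. The step as drawn is `c1csc([C:2]#[N+:9][O-:6])c1.CS[C:1]#[CH:4]>>CS[c:1]1[o:6][n:9][c:2](-c2cccs2)[cH:4]1`. The step drawn here, read from left to right, is a 1,3-dipolar cycloaddition of a nitrile oxide to an alkyne. In the nitrile oxide, a thiophene ring is attached through one of its carbons to C2, C2 is joined to N9 by a triple bond, and N9 carries O6; the drawing puts a formal positive charge on N9 and a formal negative charge on O6. In the alkyne, C1 and C4 share a triple bond, C1 bears the methylthio group through its sulfur, and C4 bears a hydrogen. The product is `CS[c:1]1[cH:4][c:2](-c2cccs2)[n:9][o:6]1`, with a ring of five atoms that runs C1, O6, N9, C2, C4; the methylthio group stands on C1, the thiophene ring on C2 and the hydrogen on C4. Two bonds form: C2-C4 joins the carbon end of the nitrile oxide to the hydrogen-bearing alkyne carbon, and O6-C1 joins its oxygen end to the sulfur-bearing alkyne carbon. C2 and O6 stand at the two ends of the chain C2, N9, O6, and C4 and C1 are the two carbons of the triple bond, so each partner contributes two atoms that take up a new bond.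

Here the level is B3LYP-D3(BJ)/def2-SVP in the gas phase, energies are told in electronic energy and a barrier is measured from the complex of the two partners, save where something else is named. Bond orders are Wiberg bond orders in the IAO basis and charges are IAO charges. The pairs to look at are C2 with C4 and O6 with C1: 2% of the way along the stretch of the path in which the bonds change, the electronic energy at B3LYP-D3(BJ)/def2-SVP in the gas phase lies 12.9 kcal/mol above the complex of the two partners; C2-C4 measures 2.42 Å (bond order 0.09), O6-C1 measures 2.82 Å (0.05).

Where does the transition state lie? The transition state is reached at 18% of the stretch of the path in which the bonds change. Judged by how far the bond changes have come at the transition state, 18% on average (under 40% early, over 60% late), the transition state is early; the per cent of the stretch says where it lies on the way, which is another measure. How high does it stand? Computed, the climb comes out as a barrier of 16.8 kcal/mol above the complex of the two partners, in electronic energy at B3LYP-D3(BJ)/def2-SVP in the gas phase. Beside it stands a barrier of 20.2 kcal/mol above the complex of the two partners, in electronic energy at ωB97M-V/def2-TZVP//B3LYP-D3(BJ)/def2-SVP in the gas phase.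

What remains open is the order in which the two new bonds change. Do C2-C4 and O6-C1 change together, or one after the other? Along the path C2-C4 changes before O6-C1. At what point of the stretch does each of them reach the midpoint of its change? C2-C4 has made half of its change by 32% of the stretch of the path in which the bonds change, and O6-C1 has made half of its change by 66% of that stretch. Along the path the bonds change in one stage.

The two bonds C2-C4 and O6-C1 can now be read once more, with the ring atoms C1, O6, N9, C2 and C4 in view: 98% of the way along the stretch of the path in which the bonds change, the electronic energy at B3LYP-D3(BJ)/def2-SVP in the gas phase lies 63.2 kcal/mol below the complex of the two partners; C2-C4 measures 1.45 Å (bond order 1.18), O6-C1 measures 1.48 Å (1.02). At 98% of that stretch the path is not yet at its end: the energy there lies 9.6 kcal/mol above the minimum at the product end of the path. The step has a -72.8 kcal/mol reaction energy between the minima at the two ends of the path, in electronic energy at B3LYP-D3(BJ)/def2-SVP in the gas phase.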